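`C[C:9](=[S:2])[O:4][c:1]1ccc(Cl)cc1`

A: How does the aryl group get from oxygen to sulfur in this molecule, and how high is the climb on the way?

B: Take the bonds one at a time, and take your time with them. C1-S2 has to form and C1-O4 has to break. Those are the two bonds drawn as made and lost, and both of them end on C1, the ring carbon that changes partners. Write the reaction out so that you can check each atom: `C[C:9](=[S:2])[O:4][c:1]1ccc(Cl)cc1>>C[C:9]([S:2][c:1]1ccc(Cl)cc1)=[O:4]`. As drawn, from left to right, this step is a 1,3 shift of an aryl group from oxygen to sulfur in O-aryl thiono compounds.

Read the left side slowly. C9 bears the methyl group, holds S2 by a double bond and holds O4 by a single bond, and O4 links C9 to C1. Now read the right side. C9 again bears the methyl group, but O4 is joined to it by a double bond and S2 by a single bond, and S2 links C9 to C1. The chlorine stays on the ring, and no bond to it changes. So the drawing asks for two other changes at C9: O4-C9 rises to a double bond and C9-S2 drops to a single bond.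

Let us agree on the terms for what comes: here the level is B3LYP-D3(BJ)/def2-SVP in the gas phase, energies are told in electronic energy and a barrier is measured from the minimum at the reactant end of the path, save where something else is named. Also, by bond order is meant the Wiberg bond order in the IAO basis.

Now walk from the reactant end towards the product end, with your eye on C1, S2 and O4. How far does S2 stand from C1 on the climb, and how far does O4? In the calculation, 24% of the way along the stretch of the path in which the bonds change, the electronic energy at B3LYP-D3(BJ)/def2-SVP in the gas phase lies 30.9 kcal/mol above the minimum at the reactant end of the path; C1-S2 measures 2.43 Å (bond order 0.20), C1-O4 measures 1.62 Å (0.77).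

Keep watching the same three atoms. Where does the transition state lie? On the computed path, the transition state lies at 49% of the stretch of the path in which the bonds change. What do C1-S2 and C1-O4 measure at that saddle point? Here the calculation has it that 49% of the way along the stretch of the path in which the bonds change, the electronic energy at B3LYP-D3(BJ)/def2-SVP in the gas phase lies 42.0 kcal/mol above the minimum at the reactant end of the path; C1-S2 measures 2.29 Å (bond order 0.54), C1-O4 measures 1.87 Å (0.43).

How high is the barrier? The computed climb comes out as a barrier of 42.0 kcal/mol in electronic energy above the minimum at the reactant end of the path at B3LYP-D3(BJ)/def2-SVP in the gas phase, and alongside it stands a barrier of 44.0 kcal/mol in electronic energy above the minimum at the reactant end of the path at ωB97M-V/def2-TZVP//B3LYP-D3(BJ)/def2-SVP in the gas phase. How far have the bond changes come at the saddle point? For this structure, judged by how far the bond changes have come at the transition state, 54% on average (under 40% early, over 60% late), the transition state is central; the per cent of the stretch says where it lies on the way, which is another measure. As computed, the path runs in one stage.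

Now go on to S2 and O4 once more. What do C1-S2 and C1-O4 measure past the saddle point? Along the computed path, 99% of the way along the stretch of the path in which the bonds change, the electronic energy at B3LYP-D3(BJ)/def2-SVP in the gas phase lies 12.6 kcal/mol above the minimum at the reactant end of the path; C1-S2 measures 1.96 Å (bond order 0.95), C1-O4 measures 2.29 Å (0.03). Even so, at 99% of that stretch the path is not yet at its end: the energy there lies 23.9 kcal/mol above the minimum at the product end of the path. Next comes a -11.3 kcal/mol reaction energy in electronic energy between the minima at the two ends of the path at B3LYP-D3(BJ)/def2-SVP in the gas phase.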